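`C/[N+:6]([CH2-:8])=[CH:3]\C.COCC[C:4]#[CH:5]`

Five atoms make the ring in which the bonds change: C3, N6 and C8 of `C/[N+:6]([CH2-:8])=[CH:3]\C`, and C4 and C5 of the alkyne `COCC[C:4]#[CH:5]`. Reading the drawing: N6 carries a methyl group and a formal plus charge and is double-bonded to C3, which holds a methyl group of its own; C8 is a methylene end with a formal minus charge. On the alkyne, C4 and C5 share the triple bond, C4 carries the methoxyethyl chain and C5 carries hydrogen. C3 and C8 each have to find one alkyne carbon, and there are two ways to pair them.

The substituted carbon at unsubstituted carbon path: `C/[N+:6]([CH2-:8])=[CH:3]\C.COCC[C:4]#[CH:5]>>COCC[C:4]1=[CH:5][C@@H:3](C)[N:6](C)[CH2:8]1`. Here C3-C5 forms and C8-C4 forms, giving `COCCC1=C[C@@H](C)N(C)C1`. The substituted carbon at substituted carbon path: `C/[N+:6]([CH2-:8])=[CH:3]\C.COCC[C:4]#[CH:5]>>COCC[C:4]1=[CH:5][CH2:8][N:6](C)[C@H:3]1C`. Here C3-C4 forms and C8-C5 forms, giving `COCC[C:4]1=[CH:5][CH2:8][N:6](C)[C@H:3]1C`. Same atoms, swapped partners. Either way two bonds form, C3-N6 drops to a single bond, and the product holds a ring of five atoms with C4 and C5 doubly bonded. The drawn products differ in one plain respect: in one, C5 stands between C3 and C4; in the other, C3 and C4 are neighbours.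

Open questions for later me. At each transition state, has one new bond come further than the other? How high is each barrier? How does the charge on C4 and C5 look, path by path? What do the two reaction energies look like?

Bookkeeping for what comes next: bond orders are Wiberg bond orders in the IAO basis and charges are IAO charges, at B3LYP-D3(BJ)/def2-SVP. Take the pairing that makes C3-C5 and C8-C4. C3-C5 has made 15% of its change in bond order at the transition state of the substituted carbon at unsubstituted carbon path, and C8-C4 has made 15% of its change in bond order. Has either bond got ahead? At the transition state of the substituted carbon at unsubstituted carbon path, C8-C4 and C3-C5 are about equally far along. Now the pairing that makes C3-C4 and C8-C5. C3-C4 has made 14% of its change in bond order at the transition state of the substituted carbon at substituted carbon path, and C8-C5 has made 16% of its change in bond order. Same question here. At the transition state of the substituted carbon at substituted carbon path, C8-C5 and C3-C4 are about equally far along. Where do the two saddle points sit along the way? In the calculation, the transition state is early in both paths.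

Now the heights of the two saddle points, with a note on conventions: here the level is ωB97M-V/def2-TZVP//B3LYP-D3(BJ)/def2-SVP in the gas phase, energies are told in electronic energy and a barrier is measured from the separated molecules, save where something else is named. Side by side, from the substituted carbon at substituted carbon path to the substituted carbon at unsubstituted carbon path the barrier in electronic energy above the separated molecules at ωB97M-V/def2-TZVP//B3LYP-D3(BJ)/def2-SVP in the gas phase goes up by 1.3 kcal/mol, from -1.4 kcal/mol to -0.1 kcal/mol. For the fork, the substituted carbon at substituted carbon path is favoured over the substituted carbon at unsubstituted carbon path, of the paths computed.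

How does the charge look across the ring atoms? The two paths are about the same in the charge on C3 and the charge on C8, all at the transition state. The alkyne carbons come next. One saddle point shows a charge of -0.06 e on C4 at the transition state of the substituted carbon at unsubstituted carbon path and a charge of -0.28 e on C5. The other shows a charge of -0.08 e on C4 at the transition state of the substituted carbon at substituted carbon path and a charge of -0.26 e on C5.

Then the two ring products: the reaction energy in electronic energy between the separate, relaxed molecules of the two sides at ωB97M-V/def2-TZVP//B3LYP-D3(BJ)/def2-SVP in the gas phase on the substituted carbon at unsubstituted carbon path, -89.6 kcal/mol, is higher than that on the substituted carbon at substituted carbon path, -91.6 kcal/mol. To close, for comparison with the gap above, the barrier in electronic energy above the separated molecules at B3LYP-D3(BJ)/def2-SVP in the gas phase on the substituted carbon at unsubstituted carbon path, -2.3 kcal/mol, is higher than that on the substituted carbon at substituted carbon path, -3.5 kcal/mol.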